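`Br[C:8]([CH:5]=[CH2:4])=[CH2:7].CC/[CH:9]=[CH:6]/C=O>>CC[C@@H:9]1[CH2:4][CH:5]=[C:8](Br)[CH2:7][C@H:6]1C=O`

`Br[C:8]([CH:5]=[CH2:4])=[CH2:7].CO/[CH:9]=[CH:6]/C=O>>CO[C@H:9]1[CH2:4][CH:5]=[C:8](Br)[CH2:7][C@@H:6]1C=O`

Read from left to right, both reactions drawn here are of one class: each is a Diels-Alder reaction.

The diene is the same in both reactions: a chain of four carbons, C4, C5, C8 and C7, with double bonds at C4-C5 and C8-C7 and a bromine on C8. The partner in the ethyl member and in the methoxy member is built the same way around its reacting part: an aldehyde with one carbon-carbon double bond, C9-C6, and the formyl group on C6. The bond changes as drawn are also shared. Two new bonds form, C4-C9 and C7-C6, and no bond breaks outright. C4-C5, C8-C7 and C9-C6 each drop to a single bond, and C5-C8 rises to a double bond.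

One group is changed, and it stands on C9: an ethyl group in the ethyl member, and a methoxy group, attached through its oxygen, in the methoxy member. That group sits directly on a reacting atom: C9 is the carbon that gains the new bond to C4. Each product is a cyclohexene, its ring running C9, C4, C5, C8, C7, C6, and it keeps the bromine, the formyl group and the ethyl or methoxy group on the atoms that carried them.

The two barriers have one kind of zero: the separated molecules; the barriers are told in electronic energy, in the gas phase; one set of geometries, from B3LYP-D3(BJ)/def2-SVP, serves both levels; two barriers that lie 1.0 kcal/mol or less apart count as too close to call.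

For the ethyl member the barrier at B3LYP-D3(BJ)/def2-SVP is 12.1 kcal/mol, for the methoxy member it is 16.8 kcal/mol; between the two lies a gap of 4.7 kcal/mol, the ethyl member being the lower.

At B3LYP-D3(BJ)/def2-TZVP one finds a barrier of 16.3 kcal/mol for the ethyl member and of 21.8 kcal/mol for the methoxy member; between the two lies a gap of 5.5 kcal/mol, the ethyl member being the lower.

Set against B3LYP-D3(BJ)/def2-SVP, B3LYP-D3(BJ)/def2-TZVP moves the ethyl member's barrier by +4.2 kcal/mol and the methoxy member's by +5.0 kcal/mol; with its sign, as the methoxy member's barrier less the ethyl member's, the gap reads +4.7 kcal/mol and then +5.5 kcal/mol: a move of 0.8 kcal/mol.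

Over 3,505 counted pairs, made of 3,749 reactions of this class, the same change of level moves a barrier by 4.1 kcal/mol in the median and a pair's gap by 0.3 kcal/mol, sizes without sign; eight of ten gaps move by 0.7 kcal/mol or less; 2,051 of the pairs have a gap that is called at B3LYP-D3(BJ)/def2-SVP: at B3LYP-D3(BJ)/def2-TZVP the order is kept in 1,809 of these, turned round in 2 and too close to call in 240; this pair is among those counted.

With a further pair of the class in view, the gap at B3LYP-D3(BJ)/def2-TZVP is estimated as the gap at B3LYP-D3(BJ)/def2-SVP, plus or minus 0.7 kcal/mol in eight cases of ten; against a gap's 0.3 kcal/mol, a barrier's own median move is 4.1 kcal/mol: twice as much or more; the 0.7 kcal/mol comes from the spread of the gaps' moves and holds nothing of the error of either level.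

This pair's gap moves by 0.8 kcal/mol, beyond the 0.7 kcal/mol that eight of ten keep; the ethyl member has the lower barrier at B3LYP-D3(BJ)/def2-SVP and at B3LYP-D3(BJ)/def2-TZVP alike: the order holds.

How often such an estimate holds was counted on some computed cases of the class; for further cases it may hold less often.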